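Bonds to make and break, read off `C[C:3](=O)[C@H:6](O)/[C:9](C)=[CH:4]/N>>C[C:3](=O)[C@@:9]1(C)[C@H:4](N)[C@H:6]1O`: C6-C4 and C3-C9 form, C6-C3 breaks. What is called its class here: steps of two public data sets, computed anew, whose bonds form, break and change in order between the same elements and in the same pattern as this one's.

The reactant is a single neutral molecule, an enamine with a ketone in the same chain. Reading along that chain: a methyl group on the carbonyl carbon C3, then C6, which carries one hydrogen and a hydroxyl group, then C9, which carries a methyl group, then C4, joined to C9 by the double bond and carrying one hydrogen and the amino group. C6 is the one stereocentre as drawn.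

C3 and C9 are both bonded to C6, so the C3-C9 bond links two neighbours of C6. The C6-C4 bond joins C6 to the other carbon of the double bond. C9-C4 drops to a single bond. C6 and C9 stay bonded throughout.

Nothing enters and nothing leaves: reactant and product are isomers, with the same atoms on both sides and no formal charges on either. The carbonyl oxygen, the hydroxyl group and the amino group each stay on the carbon that held them in the reactant.

The product is a cyclopropane, with a three-membered carbon ring made of C4, C6 and C9. C9 now bears the acetyl group, which is C3 with its methyl group and its oxygen, as well as its own methyl group. All three ring carbons are stereocentres as drawn.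

Counted from the minimum at the reactant end of the path: electronic energies, gas phase, geometries from B3LYP-D3(BJ)/def2-SVP throughout. 80.7 kcal/mol at M06-2X/def2-TZVP, 81.0 kcal/mol at ωB97M-V/def2-TZVP: this step's barrier moves by +0.3 kcal/mol between the two. Among the 256 steps of its class computed alike the median move is +0.8 kcal/mol; between -0.4 kcal/mol and +2.1 kcal/mol lie eight of ten: this step lies inside that span. The barrier at M06-2X/def2-TZVP with the class's median added came within 1.3 kcal/mol of the barrier at ωB97M-V/def2-TZVP in eight of ten or more of these steps: allow for as much on a next step of the class. On this step itself 80.7 kcal/mol with the median added gives 81.5 kcal/mol, 0.5 kcal/mol from the 81.0 kcal/mol at ωB97M-V/def2-TZVP: within that allowance; with nothing added the two barriers lie 0.3 kcal/mol apart; this step is itself among the 256 steps counted.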